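In `CC[N+:8](=[CH2:4])[O-:6].C/[N:9]=[CH:1]/CC(F)F>>CC[N:8]1[CH2:4][N:9](C)[C@H:1](CC(F)F)[O:6]1`, C4-N9 and O6-C1 are the bonds to be made, but what else has to change, and what do I allow for on the barrier of a next step like this one?

The step drawn here, read from left to right, is a 1,3-dipolar cycloaddition of a nitrone to an imine.

C4-N9 forms between the methylene carbon of the nitrone and the nitrogen of the imine. O6-C1 forms between the oxygen of the nitrone and the carbon of the imine. No bond breaks outright in this drawing: C4-N8 drops to a single bond, and N9-C1 drops to a single bond. N8-O6 is drawn as a single bond on both sides of the arrow.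

Now the two molecules. The nitrone `[CH2:4]=[N+:8]([O-:6])CC` offers a chain of three atoms, C4, N8 and O6. C4 bears two hydrogens and is double-bonded to N8. N8 carries the formal positive charge and an ethyl group. O6 carries the formal negative charge and has N8 as its one neighbour. The imine `C/[N:9]=[CH:1]/CC(F)F` has N9 double-bonded to C1. N9 bears a methyl group. C1 bears one hydrogen and a difluoroethyl chain, and the two fluorine atoms stand on the end carbon of that chain, two bonds away from C1.

In the product `CC[N:8]1[CH2:4][N:9](C)[C@H:1](CC(F)F)[O:6]1`, the two new bonds close a saturated ring of five atoms that holds N8, C4, N9, C1 and O6, and both formal charges are gone. C4 is now a methylene group between N8 and N9, and C1 is a stereocentre bearing O6, N9, its hydrogen and the difluoroethyl chain.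

Gas phase, electronic energies, barriers from the separated molecules; the geometries come from B3LYP-D3(BJ)/def2-SVP. The path computed for this step runs through the exo saddle point. -0.8 kcal/mol: by so much this step's barrier moves from M06-2X/def2-TZVP, 14.6 kcal/mol, to ωB97M-V/def2-TZVP, 13.8 kcal/mol. Eight of ten of the 56 steps of its class computed alike show a move between -1.1 kcal/mol and -0.2 kcal/mol, with a median of -0.7 kcal/mol: this step lies inside that span. What to allow for on a next step of this class computed alike: 0.5 kcal/mol around the barrier at M06-2X/def2-TZVP with the class's median added, as in eight of ten or more of these steps. For this step the sum is 13.9 kcal/mol and the barrier at ωB97M-V/def2-TZVP 13.8 kcal/mol: 0.1 kcal/mol apart, within the allowance; without the median added the miss is 0.8 kcal/mol; this step is itself among the 56 steps counted.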